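Let us put the reaction on the board and read it: `C[Si](C)(C)O/[CH:9]=[CH:7]/[CH:1]=[CH2:3].N#C[C:8]#[C:4]C#N>>C[Si](C)(C)O[C@@H:9]1[CH:7]=[CH:1][CH2:3][C:8](C#N)=[C:4]1C#N`. The trimethylsiloxy group sits on C9, one end of the diene, bound through its oxygen. The other end, C3, is a bare methylene. On the alkyne `N#C[C:8]#[C:4]C#N`, each of C8 and C4 carries a cyano group. Two bonds form: C3-C8 closes at the methylene end and C9-C4 closes at the substituted end. Across the diene, C1-C7 rises to a double bond while C3-C1 and C7-C9 drop to single bonds, and in the alkyne C8-C4 drops from a triple to a double bond. The ring of the product has six atoms. Now we make our one change. We take the trimethylsiloxy group off C9 and put a phenylsulfonyl group there, bound through sulfur, with every other atom left alone: `O=S(=O)(c1ccccc1)/[CH:9]=[CH:7]/[CH:1]=[CH2:3].N#C[C:8]#[C:4]C#N>>N#C[C:8]1=[C:4](C#N)[C@H:9](S(=O)(=O)c2ccccc2)[CH:7]=[CH:1][CH2:3]1`. The group we are changing stands directly on an atom that takes a new bond.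

What should that do? The forecaster reasoned that the oxygen lone pair would push the diene's occupied frontier orbital up and make a strong match with the electron-poor alkyne. It expected the phenylsulfonyl group to lower that orbital and to drain density from C9. The forecaster thought both partners would then be electron-poor. It expected the trimethylsiloxy member to have the lower barrier, and it guessed a figure for the gap between the two.

The setting, unless another is named: electronic energy, ωB97M-V/def2-TZVP//B3LYP-D3(BJ)/def2-SVP, the gas phase, with a barrier measured from the separated molecules. The blind forecast that the trimethylsiloxy member would have the lower barrier holds: the barrier in electronic energy above the separated molecules at ωB97M-V/def2-TZVP//B3LYP-D3(BJ)/def2-SVP in the gas phase for the trimethylsiloxy member, 10.8 kcal/mol, is lower than that for the phenylsulfonyl member, 21.8 kcal/mol. Now for the size of the gap: the blind forecast of 8.0 kcal/mol for the gap by which the trimethylsiloxy member would lie below the other, both barriers taken in electronic energy above the separated molecules at ωB97M-V/def2-TZVP//B3LYP-D3(BJ)/def2-SVP in the gas phase, came out 3.0 kcal/mol too small. Going across the pair, the barrier in electronic energy above the separated molecules at ωB97M-V/def2-TZVP//B3LYP-D3(BJ)/def2-SVP in the gas phase of the phenylsulfonyl member lies 11.0 kcal/mol above that of the trimethylsiloxy member.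

We now walk over to the two transition states. When we speak of how far a bond has come, by bond order is meant the Wiberg bond order in the IAO basis, at B3LYP-D3(BJ)/def2-SVP. The changed group stands on C9. The next bond to ask about is C9-C4. C9-C4 at the transition state of the trimethylsiloxy member, 2.64 Å, is longer than that bond at the transition state of the phenylsulfonyl member, 2.46 Å. How far has it come? The share of its change in bond order that C9-C4 has made at the transition state of the trimethylsiloxy member, 13%, is smaller than that at the transition state of the phenylsulfonyl member, 22%. Then we look across the ring at C3-C8. C3-C8 at the transition state of the phenylsulfonyl member, 2.21 Å, is longer than that bond at the transition state of the trimethylsiloxy member, 2.14 Å. And for its progress, the share of its change in bond order that C3-C8 has made at the transition state of the trimethylsiloxy member, 34%, and that at the transition state of the phenylsulfonyl member, 31%, are about the same.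

Now each member on its own. C3-C8 at the transition state of the trimethylsiloxy member, 2.14 Å, is shorter than C9-C4, 2.64 Å, and at the transition state of the trimethylsiloxy member, C9-C4 is less advanced than C3-C8. Turning to the other member, C3-C8 at the transition state of the phenylsulfonyl member, 2.21 Å, is shorter than C9-C4, 2.46 Å. Along the path as a whole, the transition state is early in both members. The products `C[Si](C)(C)O[C@@H]1C=CCC(C#N)=C1C#N` and `N#CC1=C(C#N)[C@H](S(=O)(=O)c2ccccc2)C=CC1` close the step, and the reaction energy in electronic energy between the separate, relaxed molecules of the two sides at ωB97M-V/def2-TZVP//B3LYP-D3(BJ)/def2-SVP in the gas phase for the trimethylsiloxy member, -67.5 kcal/mol, is higher than that for the phenylsulfonyl member, -71.5 kcal/mol.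

And the C3-C8 distance at the transition state, does it go along with the barrier here?

In this pair the lower barrier in electronic energy above the separated molecules at ωB97M-V/def2-TZVP//B3LYP-D3(BJ)/def2-SVP in the gas phase goes with the shorter C3-C8 distance at the transition state.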